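Student: How does `CC[N+:8](=[CH2:7])[O-:4].CC[CH:9]=[C:2](C)C>>CC[N:8]1[CH2:7][C@H:9](CC)[C:2](C)(C)[O:4]1` run, bond by bond?

Tutor: Begin with the bonds that have to be made. C7-C9 forms and O4-C2 forms, and these two new bonds tie the two molecules together. In the same step C7-N8 drops to a single bond, and C9-C2 drops to a single bond.

Now read each molecule as drawn. In `CC[N+:8](=[CH2:7])[O-:4]` C7 is a methylene end, double-bonded to N8. N8 carries the ethyl group and the formal positive charge. O4 is bound to N8 and carries the formal negative charge. In `CC[CH:9]=[C:2](C)C` the double bond runs between C9 and C2. C9 bears one hydrogen and an ethyl group, and C2 bears two methyl groups.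

So C7 ends up bound to C9, and O4 ends up bound to C2. In `CC[N:8]1[CH2:7][C@H:9](CC)[C:2](C)(C)[O:4]1` the ring has five atoms: N8, C7, C9, C2 and O4. Go round it and count the neighbours. C7 is bound to N8 and C9 and keeps two hydrogens. C9 is bound to C7 and C2 and keeps its ethyl group. C2 is bound to C9 and O4 and keeps its two methyl groups. N8 is bound to C7 and O4 and keeps its ethyl group. The formal charges are gone.

The step drawn here, read from left to right, is a 1,3-dipolar cycloaddition of a nitrone to an alkene.

Two conventions apply from here on. Energies are given in electronic energy at B3LYP-D3(BJ)/def2-SVP in the gas phase and a barrier is counted from the complex of the two partners, unless something else is named. By bond order is meant the Wiberg bond order in the IAO basis.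

Now follow the path from the reactant end, and look at the atoms C7, C9, O4 and C2. Once 25% of the stretch of the path in which the bonds change lies behind, the electronic energy at B3LYP-D3(BJ)/def2-SVP in the gas phase has come to 11.8 kcal/mol above the complex of the two partners; C7-C9 measures 2.43 Å (bond order 0.15), O4-C2 measures 2.39 Å (0.12).

Where does the transition state lie?

The transition state comes at 47% of the stretch of the path in which the bonds change.

How high is it?

The climb comes out as a barrier of 15.9 kcal/mol at B3LYP-D3(BJ)/def2-SVP in the gas phase, in electronic energy, above the complex of the two partners. Beside it stands a barrier of 19.6 kcal/mol at ωB97M-V/def2-TZVP//B3LYP-D3(BJ)/def2-SVP in the gas phase, in electronic energy, above the complex of the two partners.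

Is this transition state early or late?

Early or late is judged here by the bond orders: on average the two forming bonds have come 38% of their way at the transition state (early under 40%, late over 60%), which makes it early; the place on the way, in per cent of the stretch, is a second measure. Along the path the bonds change in one stage.

Now look at C7-C9 and O4-C2 once more. Once 99% of the stretch of the path in which the bonds change lies behind, the electronic energy at B3LYP-D3(BJ)/def2-SVP in the gas phase has come to 14.2 kcal/mol below the complex of the two partners; C7-C9 measures 1.58 Å (bond order 0.95), O4-C2 measures 1.61 Å (0.82).

From the point at 99% of that stretch the energy has 5.9 kcal/mol yet to fall to the minimum at the product end of the path. The step comes out with a reaction energy of -20.1 kcal/mol at B3LYP-D3(BJ)/def2-SVP in the gas phase, in electronic energy, between the minima at the two ends of the path.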